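The methylthio member: `CS[CH:5]=[C:7]=O.CC(C)(C)OC[CH:3]=[O:6]>>CS[C@H:5]1[C:7](=O)[O:6][C@@H:3]1COC(C)(C)C`

The fluoro member: `O=[C:7]=[CH:5]F.CC(C)(C)OC[CH:3]=[O:6]>>CC(C)(C)OC[C@H:3]1[C@H:5](F)[C:7](=O)[O:6]1`

The pair shown is made of two reactions of a single class: from left to right as drawn, a [2+2] cycloaddition of a ketene with a carbonyl compound to a beta-lactone each time.

One change separates the two drawings: C5 bears a methylthio group in the methylthio member and a fluorine atom in the fluoro member. On the left-hand side of each reaction stand two molecules. One is the ketene, with C5 doubly bonded to C7 and C7 doubly bonded to its own oxygen. The other is the same aldehyde in both members, with C3 doubly bonded to O6 and a tert-butoxymethyl chain on C3. The right-hand side is a single molecule, a beta-lactone with a four-membered ring. The ring atoms, in order, are C5, C7, O6 and C3. Two bonds are new there: C5-C3 forms between the ketene's end carbon and the aldehyde carbon, and C7-O6 forms between the ketene's central carbon and the aldehyde oxygen. C5-C7 drops to a single bond, and C3-O6 drops to a single bond. The changed group sits directly on C5, an atom whose bonds change, on both sides: at the ketene's end carbon on the left-hand side, and on the ring carbon between C3 and C7 on the right-hand side.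

Lower means more negative or less positive, and a lower member is named only where the two differ by more than 1.0 kcal/mol; one definition serves both members: right-hand side less left-hand side, taken between the separate, relaxed molecules of the two sides; the level B3LYP-D3(BJ)/def2-SVP and the gas phase are common to the four reaction energies; the same structures, optimised at B3LYP-D3(BJ)/def2-SVP, are used for both kinds of energy, and the harmonic frequencies come from that level; free energy is meant at 298.15 K, with each molecule as an ideal gas at 1 atm; two molecules end as one in both reactions: translation and rotation are given up for vibration, a loss of entropy that the free energy counts and the electronic energy does not.

The methylthio member has a reaction energy of -32.9 kcal/mol in electronic energy, the fluoro member one of -47.6 kcal/mol; the two differ by 14.7 kcal/mol, with the fluoro member the lower.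

The reaction energies in free energy are -15.3 kcal/mol (the methylthio member) and -30.1 kcal/mol (the fluoro member); the two differ by 14.8 kcal/mol, with the fluoro member the lower.

Run the fluoro member's reaction forwards and the methylthio member's backwards, on paper: the energy of that exchange is the fluoro member's reaction energy less the methylthio member's.

The methylthio member's reaction energy shifts by +17.6 kcal/mol between electronic energy and free energy; the fluoro member's shifts by +17.5 kcal/mol; the difference reads -14.7 kcal/mol in electronic energy and -14.8 kcal/mol in free energy and so changes by 0.1 kcal/mol.

Within the class (461 counted pairs from 357 reactions), by size, reaction energies shift by 18.1 kcal/mol in the median and differences change by 0.3 kcal/mol; eight in ten differences change by no more than 0.7 kcal/mol; ranking is possible in electronic energy for 393 pairs: in free energy the ranking comes out the same in 378, opposite in none, too close to call in 15; that count includes this pair.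

Looking ahead to the next pair of this class, take the difference as it stands in electronic energy and use that value in free energy: eight pairs out of ten stay within 0.7 kcal/mol; in 378 of the 393 ranked pairs the lower member stays the same; the 0.3 kcal/mol of a difference compares with 18.1 kcal/mol for a reaction energy on its own: at least double; what is measured is the change of the kind of energy, not the error of the harmonic treatment.

For this pair the rule is off by 0.1 kcal/mol, a miss within the 0.7 kcal/mol that covers eight pairs in ten; in electronic energy as in free energy, the lower reaction energy belongs to the fluoro member.

How often such an estimate holds was counted on some computed cases of the class; for further cases it may hold less often.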